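Chloro member: `Clc1co[c:8]([N:7]=[N+:3]=[N-:6])[n:9]1>>Clc1co[c:8]2[n:7][n:3][n:6][n:9]12`

Hydrogen member: `c1c[n:9][c:8]([N:7]=[N+:3]=[N-:6])o1>>c1c[n:9]2[n:6][n:3][n:7][c:8]2o1`

One class holds both reactions shown: taken from left to right as drawn, either one is an azide-tetrazole ring closure.

The chloro member and the hydrogen member share the same reacting core. On the left-hand side of each stands an oxazole ring with an azide group on C8, the ring carbon between the ring oxygen and N9; the azide chain runs N7, N3, N6, with a formal plus charge on N3 and a formal minus charge on N6. On the right-hand side stand two fused rings: a five-membered tetrazole ring of C8, N7, N3, N6 and N9 shares C8-N9 with the oxazole ring, and the structure carries no formal charges. The new bond is N9-N6, and no bond of the left-hand side is gone. C8-N7 gains double-bond character. The one changed group stands on the ring carbon bonded to N9: the chloro member has chlorine there, the hydrogen member hydrogen. On both sides that carbon sits next to N9, an atom whose bonds change.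

Two reaction energies within 1.0 kcal/mol of each other are too close to call; otherwise the more negative one is named as the lower; the structures of reactants and products were optimised once, in the gas phase, and both media use them; the four reaction energies are electronic energies, computed at B3LYP-D3(BJ)/def2-SVP; for both members the reaction energy is taken between the reactant and the product, each at its lowest located minimum, right-hand side less left-hand side.

In the gas phase the chloro member shows a reaction energy of 19.4 kcal/mol, the hydrogen member one of 15.4 kcal/mol: a difference of 4.0 kcal/mol, and the hydrogen member lies lower.

The chloro member's reaction energy in a conductor-like polarizable continuum model of acetonitrile amounts to 14.4 kcal/mol, the hydrogen member's to 9.2 kcal/mol: a difference of 5.2 kcal/mol, and the hydrogen member lies lower.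

Run the hydrogen member's reaction forwards and the chloro member's backwards, on paper: the energy of that exchange is the hydrogen member's reaction energy less the chloro member's.

The step from the gas phase to the conductor-like model of acetonitrile changes the reaction energy of the chloro member by -5.0 kcal/mol and that of the hydrogen member by -6.2 kcal/mol; that takes the difference from -4.0 kcal/mol to -5.2 kcal/mol: a change of 1.2 kcal/mol.

Within the class (217 counted pairs from 176 reactions), a reaction energy shifts by 5.8 kcal/mol in the median, a difference by 0.4 kcal/mol (sizes only); eight in ten differences change by 0.7 kcal/mol at most; a lower member can be named in the gas phase in 57 pairs: in the conductor-like model of acetonitrile the same member is lower in 43, the other in none, and the call is too close in 14; this pair is part of that count.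

If the pair is a new one of this class, carry the difference in the gas phase over unchanged; eight times out of ten the difference in the conductor-like model of acetonitrile lies within 0.7 kcal/mol of that; in 43 of the 57 ranked pairs the lower member stays the same; for a single reaction energy the median shift is 5.8 kcal/mol, two times the difference's 0.4 kcal/mol or more; the counts compare one setting with the other and give no verdict on the continuum model.

This pair: a change of 1.2 kcal/mol in the difference, outside the 0.7 kcal/mol that covers eight pairs in ten; the ranking is the same both times: the hydrogen member lies lower in the gas phase and in the conductor-like model of acetonitrile.

How often such an estimate holds was counted on some computed cases of the class; for further cases it may hold less often.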